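Take the bonds that have to be made and broken in `Clc1ccccc1[C:1]([CH:3]=[C:9]=[O:4])=[O:10].C[C:8]#[C:5]C>>C[c:8]1[o:10][c:1](-c2ccccc2Cl)[cH:3][c:9](=[O:4])[c:5]1C`, and keep your eye on the labels as we go. The step drawn here, read from left to right, is a [4+2] cycloaddition of an alpha-oxoketene with an alkyne to a 4H-pyran-4-one. Which bonds are made? Two: O10-C8 and C9-C5. Which are broken? As drawn, none is lost outright; the remaining changes are changes of bond order along the atoms of the two partners.

Start with the partners. In `[O:4]=[C:9]=[CH:3][C:1](=[O:10])c1ccccc1Cl` you can read a chain of five atoms: O10, C1, C3, C9, O4. O10 is a ketone oxygen, double-bonded to C1. C1 also carries an ortho-chlorophenyl group. C3 carries one hydrogen. C9 is the ketene carbon, with one double bond to C3 and another to O4. In `C[C:8]#[C:5]C`, C8 and C5 are joined by a triple bond, and each bears a methyl group. Does it matter which alkyne carbon meets which end of the chain? Both carry a methyl group, so swapping C8 and C5 gives the same drawn product.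

What happens to the bonds already there? C1-C3 rises to a double bond. O10-C1 drops to a single bond, and C3-C9 drops to a single bond. C8-C5 goes from a triple bond to a double bond.

And what is new in `C[c:8]1[o:10][c:1](-c2ccccc2Cl)[cH:3][c:9](=[O:4])[c:5]1C`? You now have a six-membered ring of O10, C1, C3, C9, C5 and C8. O10 is its one ring oxygen, and O4 is a carbonyl oxygen on C9.

Counted from the separated molecules: electronic energies, gas phase, geometries from B3LYP-D3(BJ)/def2-SVP throughout. 13.4 kcal/mol at B3LYP-D3(BJ)/def2-SVP, 20.6 kcal/mol at ωB97M-V/def2-TZVP: this step's barrier moves by +7.2 kcal/mol between the two. In its class, 127 steps computed alike, the same change comes to +7.4 kcal/mol in the median and to between +6.1 kcal/mol and +8.2 kcal/mol in eight of ten: this step lies inside that span. The barrier at B3LYP-D3(BJ)/def2-SVP with the class's median added came within 1.3 kcal/mol of the barrier at ωB97M-V/def2-TZVP in eight of ten or more of these steps: allow for as much on a next step of the class. For this step too the sum came within the allowance: 20.8 kcal/mol, 0.2 kcal/mol from its barrier at ωB97M-V/def2-TZVP; taken as it is, the barrier at B3LYP-D3(BJ)/def2-SVP misses that at ωB97M-V/def2-TZVP by 7.2 kcal/mol; this step is itself among the 127 steps counted.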